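`C[N+:8]([C-:6](Cl)[CH:3]=[CH2:5])=[CH2:9]>>C[N:8]1[C:6](Cl)=[CH:3][CH2:5][CH2:9]1`

`C[N+:8]([C-:6](c1ccc([N+](=O)[O-])cc1)[CH:3]=[CH2:5])=[CH2:9]>>C[N:8]1[C:6](c2ccc([N+](=O)[O-])cc2)=[CH:3][CH2:5][CH2:9]1`

Each of the two reactions drawn here, read from left to right, is a 1,5-electrocyclisation of a C-vinyl azomethine ylide.

The single change between the two structures is the group on C6: a chlorine atom in the chloro member, and in the 4-nitrophenyl member a 4-nitrophenyl ring, joined to C6 through one ring carbon and carrying its nitro group at the para position. Everything else in the two drawings is identical. Each reactant is an open chain of five atoms: C5, C3, C6, N8 and C9. N8 carries a methyl group and a formal positive charge, and it is double-bonded to the methylene carbon C9. C6 carries a formal negative charge and is single-bonded to N8 and to C3. C3 is double-bonded to the terminal methylene carbon C5. The two chain ends join: C9-C5 forms, the one new bond of the drawing, and no bond breaks. N8-C9 drops to a single bond, C3-C5 drops to a single bond, and C6-C3 rises to a double bond. The changed group sits on the middle atom of the chain: C6 is no end of the new bond, but it is an end of C6-C3, and it stands two bonds from C5 and two bonds from C9. Each product is a neutral five-membered ring with one nitrogen and one ring double bond. There N8 keeps its methyl group, and the chlorine atom or the 4-nitrophenyl ring stays on C6, the alkene carbon bonded to N8.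

One set of geometries, from the gas phase, serves both media; the two barriers have one kind of zero: the reactant at its lowest located minimum; the barriers are told in electronic energy, all of them at B3LYP-D3(BJ)/def2-SVP; a gap is called only where it is larger than 1.0 kcal/mol.

In the gas phase one finds a barrier of 12.1 kcal/mol for the chloro member and of 11.5 kcal/mol for the 4-nitrophenyl member; at 0.6 kcal/mol apart the two are too close to call.

In a conductor-like polarizable continuum model of acetonitrile, the chloro member has a barrier of 13.7 kcal/mol and the 4-nitrophenyl member one of 12.6 kcal/mol; the 4-nitrophenyl member's is the lower by 1.1 kcal/mol.

The barriers move by +1.6 kcal/mol for the chloro member and by +1.1 kcal/mol for the 4-nitrophenyl member between the gas phase and the conductor-like model of acetonitrile; the gap, the 4-nitrophenyl member's barrier less the chloro member's, goes from -0.6 kcal/mol to -1.1 kcal/mol: a move of 0.5 kcal/mol.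

Over 123 counted pairs, made of 79 reactions of this class, a single barrier moves by a median of 0.3 kcal/mol, the gap of a pair by a median of 0.2 kcal/mol, signs left aside; eight of ten gaps keep within 1.0 kcal/mol; where the gap is called in the gas phase, in 61 pairs, the order holds in the conductor-like model of acetonitrile in 44, turns in none and is too close to call in 17; the count holds this pair too.

For a further pair of this class, what the gap is in the gas phase serves as the estimate in the conductor-like model of acetonitrile, and 1.0 kcal/mol is what eight of ten keep within; against a gap's 0.2 kcal/mol, a barrier's own median move is 0.3 kcal/mol: more, but not twice as much; none of these numbers says how accurate the continuum model is.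

This pair's own move of the gap, 0.5 kcal/mol, lies within the 1.0 kcal/mol of eight in ten; and an order that cannot be called in the gas phase is called in the conductor-like model of acetonitrile: the lower barrier is the 4-nitrophenyl member's.

How often such an estimate holds was counted on some computed cases of the class; for further cases it may hold less often.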